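On the board we have the whole step: `O=[N+]([O-])[C:10]1=[C:11](C(F)(F)F)[C@H:9]2[CH2:4][CH2:8][C@@H:1]1[C:6](Cl)=[CH:3]2>>O=[N+]([O-])[c:10]1[cH:1][c:6](Cl)[cH:3][cH:9][c:11]1C(F)(F)F.[CH2:8]=[CH2:4]`. As drawn, from left to right, this step is a retro-Diels-Alder loss of an alkene from a bicyclooctadiene to an arene.

The forecaster thought of the ring straight away. It expected the six carbons left behind to become a benzene ring, and it expected a very large driving force from that change. The forecaster reasoned that so strong a push should place the transition state toward the reactant side, which would make it early.

Before we go on, let us read the bridgeheads off the drawing. C1 is bonded to C8 of the bridge, to C10, which bears the nitro group, and to C6, which bears the chlorine. C9 is bonded to C4 of the bridge, to C11, which bears the trifluoromethyl group, and to C3, which bears only a hydrogen. Two bonds break, C1-C8 and C9-C4, and C8-C4 rises to a double bond in the ethylene that leaves. So the two ends of the bridge sit in different surroundings.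

The forecaster argued that the two sides should behave differently. It reasoned, mistakenly, that radical or partial charge character at C1 would be delocalized well by the neighbouring carbon with the nitro group; in fact allylic resonance spreads such character to C11 and C3, not to C10 or its nitro group. It reasoned that the trifluoromethyl group would act only inductively on the C9 side. The forecaster concluded that C1-C8 should stretch further than C9-C4. The forecaster assumed that the electron-poor substituents would weaken the bicyclic framework slightly. It expected them to bring the barrier a little beneath that of the unsubstituted parent. It guessed one figure for the barrier and one for each breaking bond.

Now let us turn to the calculation. To fix our terms, unless something else is named, an energy here is an electronic energy at ωB97M-V/def2-TZVP on geometries from B3LYP-D3(BJ)/def2-SVP in the gas phase and a barrier is counted from the reactant at its lowest located minimum. For the step as a whole we write down a reaction energy of 6.2 kcal/mol at ωB97M-V/def2-TZVP//B3LYP-D3(BJ)/def2-SVP in the gas phase, in electronic energy, between the separate, relaxed molecules of the two sides. At this level the step is uphill in electronic energy, so on that measure the forecast of a very large driving force does not hold. The climb to the saddle point comes out as a 35.2 kcal/mol barrier at ωB97M-V/def2-TZVP//B3LYP-D3(BJ)/def2-SVP in the gas phase, in electronic energy, above the reactant at its lowest located minimum. The blind forecast of 30.0 kcal/mol for the barrier in electronic energy above the reactant at its lowest located minimum at ωB97M-V/def2-TZVP//B3LYP-D3(BJ)/def2-SVP in the gas phase turned out 5.2 kcal/mol too low.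

We move to the bridge bonds next. On the C9 side the optimised structures have a C9-C4 distance of 1.57 Å at the reactant end of the path and a C9-C4 distance of 2.16 Å at the transition state. The forecast of 2.15 Å for C9-C4 turned out 0.01 Å too short, which counts as a hit. On the C1 side we find a C1-C8 distance of 1.57 Å at the reactant end of the path and a C1-C8 distance of 2.05 Å at the transition state. The forecast of 2.28 Å for C1-C8 turned out 0.23 Å too long.

Let us write bond orders beside those distances. The charges are IAO charges and the bond orders are of Wiberg's kind, in the IAO basis, at B3LYP-D3(BJ)/def2-SVP. For the two bridge bonds, the bond order of C9-C4 at the transition state, 0.43, is smaller than that of C1-C8, 0.49. Around the ring we can write in a C9-C3 bond order of 1.21 at the transition state, a C9-C11 bond order of 1.21 and a C6-C1 bond order of 1.17. The fourth ring bond of this kind has a C1-C10 bond order of 1.18. The two bonds drawn double in the reactant carry a C3-C6 bond order of 1.62 and a C10-C11 bond order of 1.54. In the departing bridge we see a C8-C4 bond order of 1.43.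

On the carbons of that bridge we note a charge of -0.23 e on C8 at the reactant end of the path and a charge of -0.26 e on C8 at the transition state. Its partner has a charge of -0.23 e on C4 at the reactant end of the path and a charge of -0.27 e on C4 at the transition state.

What remains on the board is the shape of the path and the place of the saddle point on it. Along the path the bonds change in one stage. C9-C4 stands at 54% of its change in bond order at the transition state, and C1-C8 stands at 48% of its change in bond order. The two breaking bonds have made 51% of their change in bond order on average. The blind forecast that the transition state would be early does not hold: the saddle point is central.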